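`C/[C:2](C1OCCO1)=[S+:3]\[O-:6].OC[C:5]#[CH:4]`

Sulfine step, for later. On the left, C2 carries a methyl group and a dioxolane ring and is double-bonded to S3. S3 bears O6, and the drawing puts a formal positive charge on S3 and a formal negative charge on O6. The partner is a terminal alkyne: C4 holds the alkyne hydrogen, C5 holds the hydroxymethyl group, and the hydroxyl oxygen of that group stays out of the drawn changes. The whole thing as drawn: `C/[C:2](C1OCCO1)=[S+:3]\[O-:6].OC[C:5]#[CH:4]>>C[C@:2]1(C2OCCO2)[S:3][O:6][CH:4]=[C:5]1CO`. As drawn, from left to right, this step is a 1,3-dipolar cycloaddition of a sulfine (a thiocarbonyl oxide) to an alkyne. This sulfine has two forms, and this step starts from the one with the larger group on carbon across from the oxygen; its barrier and reaction energy count from that form alone.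

Now read the drawing atom by atom. Two bonds form, C2-C5 and O6-C4. So the carbon end of the sulfine meets the substituted alkyne carbon, and the oxygen end meets the terminal alkyne carbon. C2-S3 drops to a single bond. C5-C4 is triple on the left and double on the right. The formal charges are gone on the right. The product holds a ring of five atoms. Going round it gives C2, S3, O6, C4 and C5, with the double bond between C4 and C5. C2 keeps its methyl group and its dioxolane ring and is now a stereocentre, with S3 and C5 as its other two neighbours. C4 keeps its hydrogen, and C5 keeps the hydroxymethyl group.

Two conventions for these notes. Unless something else is named, an energy here is an electronic energy at B3LYP-D3(BJ)/def2-SVP in the gas phase and a barrier is counted from the complex of the two partners. By bond order is meant the Wiberg bond order in the IAO basis, by charge the IAO charge.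

The atoms to watch along the path are C2, C5, O6 and C4. In the calculation, the point at 25% of the stretch of the path in which the bonds change has an electronic energy at B3LYP-D3(BJ)/def2-SVP in the gas phase of 20.2 kcal/mol above the complex of the two partners, with 2.40 Å for C2-C5 (bond order 0.18), 2.27 Å for O6-C4 (0.18).

Where does the transition state lie in that stretch? The transition state comes at 38% of the stretch of the path in which the bonds change. And by the bond orders, is it early or late? Early or late is judged here by the bond orders: on average the two forming bonds have come 32% of their way at the transition state (early under 40%, late over 60%), which makes it early; the place on the way, in per cent of the stretch, is a second measure. How high does it stand? The calculation gives a 22.6 kcal/mol barrier at B3LYP-D3(BJ)/def2-SVP in the gas phase, in electronic energy, above the complex of the two partners. Beside it stands a 30.9 kcal/mol barrier at ωB97M-V/def2-TZVP//B3LYP-D3(BJ)/def2-SVP in the gas phase, in electronic energy, above the complex of the two partners. The path has a single stage.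

Back to C2-C5 and O6-C4. Along the computed path, the point at 99% of the stretch of the path in which the bonds change has an electronic energy at B3LYP-D3(BJ)/def2-SVP in the gas phase of 38.6 kcal/mol below the complex of the two partners, with 1.61 Å for C2-C5 (bond order 0.94), 1.41 Å for O6-C4 (1.03).

Note that the point at 99% of that stretch is not the path's end: its energy stands 19.6 kcal/mol above the minimum at the product end of the path. The computed step has a reaction energy of -58.2 kcal/mol at B3LYP-D3(BJ)/def2-SVP in the gas phase, in electronic energy, between the minima at the two ends of the path. Oxidised sulfur needs a larger basis than def2-SVP. B3LYP-D3(BJ)/def2-SVP puts this step's reaction energy too low: on the same geometries ωB97M-V/def2-TZVP gives -48.7 kcal/mol.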